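I start with what the forecaster could see. It had the two drawn molecules, the list of bonds that change, the level and the medium. It had no number from the calculation.

I fix the names before anything else: partner A is `[CH:1]#[N+:7][CH2-:8]`, which bears C1, N7 and C8, and partner B is `[CH2:3]=[C:4](CC)C(=O)OC`, which bears C3 and C4. I read the drawings. In partner A, N7 sits between the two carbon ends C1 and C8, with a formal positive charge on N7 and a formal negative charge on C8. In partner B, C3 is a plain methylene end. C4 bears an ethyl group and a methyl ester group. In the product, C1-C3 is a new bond and C8-C4 is a new bond. So a ring closes, and as drawn it has five members. C4 ends up with four carbon neighbours.

Now the forecaster's line of thought. The forecaster reasoned that the ester group would push the reactive character of the double bond toward the unsubstituted end. It thought that the substituted carbon would be the poorer place to attack, since it carries both the ethyl group and the ester group. The bond to that carbon should therefore be the longer of the two at the saddle point, and the bond to the methylene end should be the shorter. On the barrier, the forecaster argued that a dipole of this kind should meet such an alkene with a small frontier gap, so that the climb should be low. It expected the making of a fully substituted carbon to add something to that climb. It also expected a strong release of energy, and it inferred that the transition state should therefore come early.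

That is the forecast. I move on to the calculation, geometry before energy.

I take the bond at the methylene end. The optimised saddle point has C1-C3 at 2.30 Å at the transition state. On this distance, the forecast of 2.20 Å for C1-C3 is 0.10 Å shorter than the calculated value and counts as a hit.

I go on to the bond at the substituted carbon. Here the same structure shows C8-C4 at 2.69 Å. The forecast of 2.55 Å for C8-C4 is 0.14 Å shorter than the calculated value and counts as a hit.

Now the energy. I need a convention, and I state it once: barriers are counted from the separated molecules; unless something else is named they are given in electronic energy, in the gas phase, at ωB97M-V/def2-TZVP//B3LYP-D3(BJ)/def2-SVP. With that settled, I ask how high the climb is. The calculation gives a barrier of 2.4 kcal/mol in electronic energy above the separated molecules at ωB97M-V/def2-TZVP//B3LYP-D3(BJ)/def2-SVP in the gas phase. As for the height, the blind forecast of 8.0 kcal/mol for the barrier in electronic energy above the separated molecules at ωB97M-V/def2-TZVP//B3LYP-D3(BJ)/def2-SVP in the gas phase lies 5.6 kcal/mol over the calculated value.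

What lies on the other side? The ring product comes with a -75.6 kcal/mol reaction energy in electronic energy between the separate, relaxed molecules of the two sides at ωB97M-V/def2-TZVP//B3LYP-D3(BJ)/def2-SVP in the gas phase.

One question is left: how far have the bonds come at the saddle point? I need a definition for that: by bond order is meant the Wiberg bond order in the IAO basis, by charge the IAO charge, at B3LYP-D3(BJ)/def2-SVP. I go bond by bond. C1-C3 has covered 26% of the way to its product bond order at the transition state. C8-C4 has covered 15% of the way to its product bond order. I also want a single figure for the pair, and on average the two forming bonds stand at 21% of their change in bond order. That brings me to the place of the saddle point along the path, where the blind forecast that the transition state would be early holds: this is an early transition state.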